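In the reaction as drawn, `O=c1o[c:1](-c2ccccc2)[cH:7][cH:8][cH:4]1.OC[C:2]#[CH:5]>>O=C1O[C@@:1]2(c3ccccc3)[CH:7]=[CH:8][C@@H:4]1[C:2](CO)=[CH:5]2`, a phenyl group sits on C1 of the pyrone ring, and C1 is also bonded to the ring oxygen. C4, at the other end of the four-carbon stretch C1, C7, C8, C4, bears one hydrogen and is bonded to the ring carbonyl carbon. C7 and C8 each bear one hydrogen. In the alkyne, C2 carries a hydroxymethyl group, and C5 is the terminal carbon with one hydrogen. The step drawn here, read from left to right, is a Diels-Alder reaction of a 2-pyrone with an alkyne.

Two bonds form, each from an end of the four-carbon stretch to an alkyne carbon. C4-C2 forms between the carbon next to the ring carbonyl and the carbon with the hydroxymethyl group. C1-C5 forms between the carbon with the phenyl group and the terminal carbon. In the pyrone ring, C4-C8 and C7-C1 drop to single bonds, and C8-C7 rises to a double bond. In the alkyne, C2-C5 drops from a triple bond to a double bond. No bond breaks in this step as drawn.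

The product is bicyclic. Its new six-membered carbon ring runs through C1, C7, C8, C4, C2 and C5, and the ring oxygen and the carbonyl carbon span C1 and C4 as a third bridge. C1 and C4 are the two bridgehead atoms: C1 now bears the phenyl group, the ring oxygen, C7 and C5, and C4 bears its hydrogen, the carbonyl carbon, C8 and C2.

Counted from the separated molecules; in this class two molecules meet at the saddle point; all at B3LYP-D3(BJ)/def2-SVP, geometries and harmonic frequencies too, as ideal gases at 298.15 K and 1 atm each. Added here are the changes in zero-point energy and thermal enthalpy and the entropy term, which is minus the temperature times the change in entropy. A correction of +14.5 kcal/mol leads from 18.0 kcal/mol in electronic energy to 32.5 kcal/mol in free energy. The entropy term alone comes to +14.3 kcal/mol: at the saddle point two molecules move as one unit, and free motion has turned into vibration. 157 reactions counted for the class: a median correction of +13.5 kcal/mol, four in five between +12.4 kcal/mol and +14.8 kcal/mol; here it lies inside that range. Adding 13.5 kcal/mol to the electronic barrier of each of these reactions gave the one in free energy to within 1.3 kcal/mol in at least four cases in five: the margin to keep. Here: 31.5 kcal/mol by the sum, 32.5 kcal/mol by the calculation: 1.0 kcal/mol apart, inside the margin.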